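`C[C@H:7]([O:1][CH:8]=O)[NH2:6]`

The ring in which the bonds change holds four reacting atoms at the saddle point, C7, O1, C8 and N6, labelled in the reaction as drawn: `C[C@H:7]([O:1][CH:8]=O)[NH2:6]>>C[CH:7]=[O:1].O=[CH:8][NH2:6]`. A class here gathers steps in which the same bonds change; in this step a carbon-nitrogen bond forms, a carbon-nitrogen bond breaks, a carbon-oxygen bond breaks and a carbon-oxygen single bond becomes a double bond; its fellow members are steps that start from one molecule, from two public data sets, recomputed here. In the steps of one class the same bonds change and the same ones share an atom; the members have at most 10 non-hydrogen atoms. The reactant `C[C@H:7]([O:1][CH:8]=O)[NH2:6]` is a formate ester whose alcohol carbon also carries an amino group. No atom bears a formal charge in any of the three drawn molecules. C7 is a stereocentre as drawn, and it bears a methyl group, one hydrogen, the amino nitrogen N6 and the ester oxygen O1. O1 links C7 to the formyl carbon C8, which bears one hydrogen and a doubly bonded oxygen without a label. N6 bears two hydrogens and, in the reactant, is bonded to C7 alone. The step forms one bond, N6-C8, and breaks two, C8-O1 and C7-N6. C7-O1 rises to a double bond. One molecule gives two: acetaldehyde `C[CH:7]=[O:1]`, in which C7 now bears the methyl group, one hydrogen and a doubly bonded O1 and is no longer a stereocentre, and formamide `O=[CH:8][NH2:6]`, in which C8 now bears N6 in place of O1. Measured from the minimum at the reactant end of the path, the two barriers share one level, B3LYP-D3(BJ)/def2-SVP in the gas phase, which also gave geometries and harmonic frequencies; in this class one molecule passes through the saddle point. The zero-point energy is the vibrational energy left at absolute zero; the saddle point's share less the starting point's is added to the electronic barrier. In electronic energy the barrier is 46.6 kcal/mol, with zero-point energy 44.8 kcal/mol: this step's correction comes to -1.8 kcal/mol. 123 of this class's steps give a median correction of -1.9 kcal/mol; their middle four fifths span -2.9 kcal/mol to -1.2 kcal/mol; the step told here lies inside that range. For a further step of the class: its electronic barrier less 1.9 kcal/mol, margin 1.0 kcal/mol: enough in at least four of five counted steps. On this step the rule predicts 44.7 kcal/mol, the calculation finds 44.8 kcal/mol, 0.1 kcal/mol away, inside the margin.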